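What does one group on the carbon that receives the oxygen do to the barrier of a ring closure?

Start with the cyclopropyl member, drawn here with labels on the reacting atoms: `CC[C:7](=[O:8])[CH-:1][N+:4]#[C:2]C1CC1>>CC[c:7]1[o:8][c:2](C2CC2)[n:4][cH:1]1`. Read the open chain from the left. An ethyl group sits on the carbonyl carbon C7, which holds O8. C7 is joined to C1, the carbon with the formal minus charge. C1 is joined to N4, which has the formal plus charge, and N4 is triple-bonded to C2. C2 carries the cyclopropyl ring. Now follow O8 round the chain to C2: C2-O8 forms, and this is the bond that closes the ring. The product, `CCc1cnc(C2CC2)o1`, has a five-membered ring.

The second member is `CC[C:7](=[O:8])[CH-:1][N+:4]#[C:2]COC`. The chain is unchanged up to C2, which now carries a methoxymethyl group. The change therefore sits directly on an atom that gains a bond, and it is the only change.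

What should you ask of such a pair? What happens to the barrier from one member to the other? How long is the new bond at each saddle point? Do the charges at its two ends differ? Where does each step end?

Take the energies now, and note the convention: what follows is electronic energy at ωB97M-V/def2-TZVP on geometries from B3LYP-D3(BJ)/def2-SVP in the gas phase, with each barrier counted from the reactant at its lowest located minimum, wherever nothing else is named. In the calculation, the cyclopropyl member has a barrier of 1.2 kcal/mol in electronic energy above the reactant at its lowest located minimum at ωB97M-V/def2-TZVP//B3LYP-D3(BJ)/def2-SVP in the gas phase for the cyclopropyl member. The methoxymethyl member has a barrier of 2.2 kcal/mol in electronic energy above the reactant at its lowest located minimum at ωB97M-V/def2-TZVP//B3LYP-D3(BJ)/def2-SVP in the gas phase for the methoxymethyl member. Set side by side, the barrier in electronic energy above the reactant at its lowest located minimum at ωB97M-V/def2-TZVP//B3LYP-D3(BJ)/def2-SVP in the gas phase of the methoxymethyl member lies 1.1 kcal/mol above that of the cyclopropyl member.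

Now you can turn to the saddle points themselves, and here one more convention applies: the charges are IAO charges and the bond orders are of Wiberg's kind, in the IAO basis, at B3LYP-D3(BJ)/def2-SVP. Where on the path do they stand? The transition state is early in both members.

The bond to look at is C2-O8, the new bond at the very atom that carries the varied group. How long is it in each optimised structure? C2-O8 at the transition state of the cyclopropyl member, 2.51 Å, is longer than that bond at the transition state of the methoxymethyl member, 2.44 Å.

And the two atoms at the ends of that bond, what charge do they carry? The two members are about the same in the charge on C2 and the charge on O8, all at the transition state.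

Where does the step end, once the ring has closed? The reaction energy in electronic energy between the reactant and the product, each at its lowest located minimum at ωB97M-V/def2-TZVP//B3LYP-D3(BJ)/def2-SVP in the gas phase for the cyclopropyl member, -46.7 kcal/mol, is lower than that for the methoxymethyl member, -45.3 kcal/mol.

One comparison remains, and you can weigh it against the gap between the two barriers you saw earlier. The barrier in electronic energy above the reactant at its lowest located minimum at B3LYP-D3(BJ)/def2-SVP in the gas phase for the cyclopropyl member, 2.8 kcal/mol, and that for the methoxymethyl member, 3.5 kcal/mol, are about the same.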